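We start from the reaction as drawn on the board: `C/[CH:3]=[NH+:6]\[O-:2].C[N:1]=[C:8]=O>>C[N:1]1[O:2][NH:6][CH:3](C)[C:8]1=O`. Which of the two new bonds has come furthest at the transition state, the one between the nitrone carbon and the isocyanate carbon, or the one between the nitrone oxygen and the isocyanate nitrogen?

One partner is a nitrone with a methyl group on its carbon, `C/[CH:3]=[NH+:6]\[O-:2]`; the other is methyl isocyanate, `C[N:1]=[C:8]=O`; the product is a five-membered ring that keeps the carbonyl group, `C[N:1]1[O:2][NH:6][CH:3](C)[C:8]1=O`. Two bonds form, C3-C8 and N1-O2. For the starting geometry, the reactant end of the path is one complex in which the two partners lie side by side.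

In the order reactant end of the path, transition state, product end, the bonds that change have these Wiberg orders (IAO basis, at B3LYP-D3(BJ)/def2-SVP): C3-C8 0.00, 0.66, 0.91; N1-O2 0.00, 0.26, 0.93; C3-N6 1.58, 1.11, 0.99; N1-C8 2.02, 1.56, 1.18. In the calculation, among the bonds that form or break the one furthest along at the transition state is C3-C8, which forms, at 73% of its change in bond order; the one least far along is N1-O2, which forms, at 28%. C3 is the nitrone carbon that bears the methyl group, C8 is the central carbon of the isocyanate; N1 is the isocyanate nitrogen with its methyl group, and O2 is the oxygen drawn with the negative formal charge. The synchronicity at the transition state is 0.55: it is counted only over the bonds that form or break (C3-C8 and N1-O2), not over those that only change their order, and 1 would mean that all of them have gone through the same share of their change in bond order.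

Atom by atom, the IAO charge, at B3LYP-D3(BJ)/def2-SVP, in e at the reactant end of the path, the transition state, the product end: N6 0.15, 0.11, -0.20; C3 -0.06, -0.05, -0.05; C8 0.49, 0.39, 0.39; N1 -0.29, -0.31, -0.05; O2 -0.53, -0.26, -0.23. For the isocyanate carbon, which sits between the nitrogen and the carbonyl oxygen, we see that among the labelled atoms C8 has become more negative by 0.10 e on the way to the transition state, more than any other. For the oxygen bonded to the positively drawn nitrogen of the nitrone, the computed charges show that on the way to the transition state O2 has become more positive by 0.27 e: the largest such shift among the labelled atoms. Added up over the changing bonds that end at one atom, the Wiberg orders at the reactant end of the path, at the transition state and at the product end come to: C8 (C3-C8 and N1-C8): 2.02, 2.22, 2.09, highest at the transition state.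

For closing the ring at C3-C8 and N1-O2, the calculation gives a barrier of 38.6 kcal/mol in electronic energy above the separated molecules at ωB97M-V/def2-TZVP//B3LYP-D3(BJ)/def2-SVP in the gas phase.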